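What do the two reactants carry on and around the reacting atoms? The amino member is `C/[C:7]([C:3](=O)[C:9](N)=O)=[CH:6]/N`, the methyl member `C[C:9](=O)[C:3](=O)/[C:7](C)=[CH:6]\N`. In both, C6 bears an amino group and a hydrogen and is drawn with a double bond to C7. C7 bears a methyl group and is bonded to C3, a carbonyl carbon. C3 is bonded to C9, a second carbonyl carbon.

Which bonds change between reactant and product? The amino member reacts as `C/[C:7]([C:3](=O)[C:9](N)=O)=[CH:6]/N>>C[C:7](=[C:3]=O)[CH:6](N)[C:9](N)=O`. C3-C9 breaks and C9-C6 forms. C3-C7 rises to a double bond, and C7-C6 drops to a single bond. In the product C3 keeps its oxygen and C7 as its only neighbours. At the saddle point the reacting atoms C3, C7, C6 and C9 form a ring of four.

What is varied, and where does it sit? The varied group stands on C9, the very atom that gives up one bond and takes on another. In one member it is an amino group, in the other a methyl group. Everything else is drawn alike.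

What would one expect from the structures alone? The forecaster pictured C9 at the saddle point as bridging C3 and C6 while taking up electron density from the breaking bond. It reasoned that donation from the nitrogen on C9 would leave that carbon less willing to bear the added density. The forecaster argued that pulling an amide carbon out of its conjugated dicarbonyl arrangement should cost more than doing so to a ketone carbon. It expected the methyl group to be a mere spectator. The forecaster thought the two nitrogen lone pairs would come close and repel each other in the amino member. The acetyl group should therefore migrate with less effort, by a clear margin.

How high are the two barriers? Throughout, energies are given in electronic energy at B3LYP-D3/TZVP in the gas phase, unless something else is named, and a barrier is counted from the reactant as the data set optimised it on its own. The energies are the RGD1 data set's own, at B3LYP-D3/TZVP; the set assigned each saddle point to its reaction with a trained classifier and reports no path followed from any of them at a DFT level; bond orders and charges are ours, at B3LYP-D3(BJ)/def2-SVP on the data set's geometries. The calculation gives the difference directly: the barrier in electronic energy at B3LYP-D3/TZVP in the gas phase (above the reactant as the data set optimised it on its own) of the amino member lies 3.3 kcal/mol above that of the methyl member. On which member it is: the blind forecast that the methyl member would have the lower barrier holds: the barrier in electronic energy at B3LYP-D3/TZVP in the gas phase (above the reactant as the data set optimised it on its own) for the methyl member, 64.4 kcal/mol, is lower than that for the amino member, 67.7 kcal/mol. On the size of the gap: the blind forecast of 3.0 kcal/mol for the gap by which the methyl member would lie below the other, both barriers taken in electronic energy at B3LYP-D3/TZVP in the gas phase (above the reactant as the data set optimised it on its own), came out 0.3 kcal/mol too small, which counts as a hit.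

What does each saddle point look like? For what follows, the bond orders are of Wiberg's kind, in the IAO basis and the charges are IAO charges, at B3LYP-D3(BJ)/def2-SVP on the data set's geometries. The atom to ask about is C9, and the calculation puts 0.27 e on C9 at the transition state of the amino member and 0.25 e on C9 at the transition state of the methyl member. For the two bonds to C9 and the other ring atoms, the two members are about the same in the share of its change in bond order that C9-C6 has made, the share of its change in bond order that C3-C9 has made, the charge on C3 and the charge on C6, all at the transition state. As to position, the transition state is central in both members.

What of the two product sides? There, the reaction energy in electronic energy at B3LYP-D3/TZVP in the gas phase (between the molecules of the two sides, each as the data set optimised it on its own) for the methyl member, 18.1 kcal/mol, and that for the amino member, 17.9 kcal/mol, are about the same.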